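Which bonds, named by their atom labels, have to be made and broken in `C=[C:3]([O:8]C)/[CH:1]=[CH:4]\C#N>>C=[C:3]=[CH:1][CH:4](C#N)[O:8]C`? In this step, as in every member of its class, a carbon-oxygen bond forms, a carbon-oxygen bond breaks, a carbon-carbon single bond becomes a double bond and a carbon-carbon double bond becomes a single bond; the members are steps that start from one molecule, all from two public data sets and recomputed here. The sorting looks at the changing bonds and at which of them share an atom, at nothing beyond in the molecule; the members hold up to 10 non-hydrogen atoms.

Now read the drawing with me. C4-O8 is the bond to make, and C3-O8 is the bond to break. What are you looking at on the left? It is an open-chain conjugated diene with a cyano group at one end and a methoxy group on an inner carbon. C3 carries three things: a methylene end through a double bond, the methoxy group through O8, and C1 through a single bond. C1 bears one hydrogen and is double-bonded to C4. C4 bears one hydrogen and the cyano group. The C1-C4 double bond is drawn cis, with C3 and the cyano group on the same side of it. Where does the methoxy group go? It passes from C3 to C4, two carbons along the chain. C1-C4 drops to a single bond, and C3-C1 rises to a double bond. At the saddle point, C3, C1, C4 and O8 form a ring of four atoms. What is new in the product? You now find C3 between two double bonds, one to the methylene carbon and one to C1, and C4 is a saturated carbon bearing the methoxy group, the cyano group, one hydrogen and C1.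

Gas phase, electronic energies, barriers from the minimum at the reactant end of the path; the geometries come from B3LYP-D3(BJ)/def2-SVP. This step's barrier reads 83.9 kcal/mol at B3LYP-D3(BJ)/def2-SVP and 86.1 kcal/mol at ωB97M-V/def2-TZVP, a move by +2.2 kcal/mol. Among the 302 steps of its class computed alike the median move is +0.7 kcal/mol; between -1.5 kcal/mol and +4.4 kcal/mol lie eight of ten: this step lies inside that span. The class's median move, +0.7 kcal/mol, is smaller than the allowance, so it is the allowance that counts; for a next step computed alike expect the barrier at ωB97M-V/def2-TZVP within 3.7 kcal/mol of its barrier at B3LYP-D3(BJ)/def2-SVP plus the class's median: eight of ten or more of the counted steps lay inside. Left as it stands, this step's 83.9 kcal/mol at B3LYP-D3(BJ)/def2-SVP lies 2.2 kcal/mol from its barrier at ωB97M-V/def2-TZVP; the class's median added gives a sum of 84.6 kcal/mol, 1.5 kcal/mol away: within the allowance. This step is one of the 302 steps counted.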